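In `CO[CH:7]=[C:5]=O.CC[C:8](C)=[C:2]=O>>CC[C@:8]1(C)[C:5](=O)[C@H:7](OC)[C:2]1=O`, the bonds that have to be made are C7-C2 and C5-C8, and each of them joins one molecule of the left side to the other. The step drawn here, read from left to right, is a [2+2] cycloaddition of two ketenes to a cyclobutane-1,3-dione. The left side holds methoxyketene and ethylmethylketene. In methoxyketene, C7 is double-bonded to the carbonyl carbon C5, and C7 carries the methoxy group and one hydrogen. In ethylmethylketene, C8 is double-bonded to the carbonyl carbon C2, and C8 carries the ethyl group and the methyl group. Each new bond runs from the substituted carbon of one ketene to the carbonyl carbon of the other. The bonds given up are the carbon-carbon double bonds of the two ketenes: C7-C5 drops to a single bond, and C8-C2 drops to a single bond. Neither of these two connections is cut, and both remain as edges of the new ring. The right side holds one molecule, whose ring atoms run in the sequence C8, C5, C7, C2. C7 and C8 are its two stereocentres, each drawn with one defined configuration. For both reaction energies the reactant side's energy is taken off the product side's: a difference between the separate, relaxed molecules of the two sides; throughout this class two molecules become one; the level is B3LYP-D3(BJ)/def2-SVP in the gas phase, for geometries and harmonic frequencies too. The correction of this step is +3.2 kcal/mol: its reaction energy is -36.4 kcal/mol in electronic energy and -33.2 kcal/mol with zero-point energy. Every vibration keeps some energy even at absolute zero, its zero-point energy; one molecule made from two has more vibrations than the two had together. Leaving the class aside and counting all 22,029 computed steps in which two molecules become one, none larger than 28 non-hydrogen atoms, the corrections have their median at +4.5 kcal/mol; +3.4 kcal/mol to +5.6 kcal/mol holds four in five; without a class to go by, the estimate is the electronic reaction energy plus 4.5 kcal/mol, give or take 1.1 kcal/mol. That count is mostly of cycloadditions, though, and a whole class of any kind can lie outside its margin. In this one class 52 steps are counted: median correction +3.4 kcal/mol, four fifths of them between +3.2 kcal/mol and +3.7 kcal/mol; this step lies at the lower end of that range. The class's rule gives a further step's reaction energy with zero-point energy as its electronic reaction energy plus 3.4 kcal/mol, give or take 0.3 kcal/mol, that range's farthest reach from its median; what the margin covers is the correction's spread, not the error of a reaction energy. On this step, by the count of molecules alone, -36.4 kcal/mol plus 4.5 kcal/mol gives -31.9 kcal/mol, 1.3 kcal/mol from the computed -33.2 kcal/mol: outside the count's margin of 1.1 kcal/mol. The class's rule yields -36.4 kcal/mol plus 3.4 kcal/mol, that is -33.0 kcal/mol, and leaves 0.2 kcal/mol to the computed -33.2 kcal/mol: inside the class's margin of 0.3 kcal/mol; on this step the class's rule is the closer of the two.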